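`CC[C@@H:6]1[CH:8]=[CH:4][CH2:1]1`

Which bonds have to be made and broken among C1, C4, C6 and C8 in `CC[C@@H:6]1[CH:8]=[CH:4][CH2:1]1>>CC/[CH:6]=[CH:8]/[CH:4]=[CH2:1]`, and what barrier does the step carry? As drawn, from left to right, this step is an electrocyclic ring opening of a cyclobutene.

The one bond that breaks is C6-C1, the ring bond between the carbon that bears the ethyl group and the ring methylene, and no bond forms between atoms that were apart. The other changes are changes of order along the chain of four carbons that remains: C6-C8 rises to a double bond, C4-C1 rises to a double bond, and C8-C4 drops to a single bond.

The reactant is a cyclobutene with four ring atoms, in the order C6, C8, C4, C1. C8 and C4 are the two alkene carbons of the ring, joined by its double bond, and each bears one hydrogen. C1 is a methylene group, bonded to C4 and to C6. C6 is a saturated ring carbon that bears one hydrogen and the ethyl group, and it is the one stereocentre of the reactant as drawn. The ethyl group is the sole substituent on the ring and stands outside the four reacting atoms. The molecule is a neutral hydrocarbon.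

The product is an open-chain diene, its ring gone and the stereocentre gone with it: C1 is now a methylene end, and C6 is an alkene carbon bearing the ethyl group and one hydrogen, with the ethyl group and C4 trans across the new double bond as drawn.

Barriers from the reactant at its lowest located minimum, in electronic energy, in the gas phase, on geometries optimised at B3LYP-D3(BJ)/def2-SVP. This step's barrier reads 33.2 kcal/mol at B3LYP-D3(BJ)/def2-SVP and 35.5 kcal/mol at ωB97M-V/def2-TZVP, a move by +2.3 kcal/mol. In its class, 208 steps computed alike, the same change comes to +3.4 kcal/mol in the median and to between +1.7 kcal/mol and +4.7 kcal/mol in eight of ten: this step lies inside that span. In eight of ten or more of these steps the class's median, added to the barrier at B3LYP-D3(BJ)/def2-SVP, gave the barrier at ωB97M-V/def2-TZVP to within 1.7 kcal/mol: on a next step of the class computed alike allow for that much. Tried on this step: 36.6 kcal/mol expected, 35.5 kcal/mol found at ωB97M-V/def2-TZVP: off by 1.1 kcal/mol, inside the allowance.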